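`CCCCn1ncc(OCc2nnc(-c3ccc(F)cc3)o2)[c:2]([I:1])c1=O.[Cu:3]<-1(<-[n]2c(cc(C(C)(C)C)cc2)-c2cc(cc[n]21)C(C)(C)C)[O:4]C`

My organic partner is a six-membered ring with two bonded nitrogens, a butyl group on one of them and a carbonyl carbon bonded to C2, and it is bound through C2, first to I1 and then to Cu3. The other ring carbon bonded to C2 carries an ether oxygen, and that arm ends in a five-membered ring with a fluorophenyl group. I write out the step: `CCCCn1ncc(OCc2nnc(-c3ccc(F)cc3)o2)[c:2]([I:1])c1=O.[Cu:3]<-1(<-[n]2c(cc(C(C)(C)C)cc2)-c2cc(cc[n]21)C(C)(C)C)[O:4]C>>[Cu:3]<-1(<-[n]2ccc(cc2-c2[n]1ccc(C(C)(C)C)c2)C(C)(C)C)([c:2]1c(OCc2oc(-c3ccc(cc3)F)nn2)cnn(CCCC)c1=O)([O:4]C)[I:1]`. In kind, the step is an oxidative addition of an aryl halide to a neutral copper complex. As drawn, Cu3-C2 and Cu3-I1 form, and C2-I1 breaks. The origin of both energies and geometries is OrbMol v2 (a neural network potential). At the start Cu3 bears di-tert-butylbipyridine and methoxide. At the start the two molecules make up one complex. At the start the aryl halide lies beside the complex and is not bound to Cu3, so the barrier holds its whole approach.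

The forecaster had the drawing, the kind of step, the method and a note on the starting form, but no number. The forecaster judged the metal fragment electron-rich, with the pyridine nitrogens, helped by the tert-butyl groups, and the strongly donating methoxide pushing density into the copper and favouring attack on the C2-I1 bond. It reasoned that C2 was a good acceptor in an electron-poor ring beside a carbonyl that could stabilise charge, and that iodide left easily. It expected a three-centred saddle point with copper moving onto C2, I1 bending away and some charge separation. It reasoned that copper resists losing its filled shell, that the gas phase gives no help with separated charge, and that contact between the partners must be partly given up, and these costs pushed its barrier upward. It judged the new Cu3-C2 and Cu3-I1 bonds too weak to repay the broken C2-I1 bond in a crowded product, and it expected a mildly uphill step. From the electron-poor ring and the good leaving group, it reasoned that Cu3-C2 was nearly formed at the transition state while C2-I1 was clearly stretched.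

Now I open the calculation. The complex was taken as a singlet throughout. OrbMol v2 aims to copy ωB97M-V/def2-TZVPD; a small network trained at this level on similar steps corrected the electronic energies. Zero-point energy is left out of the electronic energies. Energies are gas-phase electronic energy, counted from the first minimum. I find a saddle point 20.0 kcal/mol above the start. The barrier starts from a single arrangement and conformer of the partners, and a lower one is not ruled out. The guess for the barrier, 22.0 kcal/mol, ended up 2.0 kcal/mol too high. What about the far side of the path? The end lies 6.6 kcal/mol above the start, which leaves a return barrier of 13.4 kcal/mol. For the end minus the start the forecast came to 7.0 kcal/mol, 0.4 kcal/mol too high.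

I turn to the geometry. C2-I1 is 2.06 Å before the step, 2.31 Å in the transition state and 3.02 Å after the step. The guess for C2-I1 in the transition structure, 2.45 Å, proved 0.14 Å too long. Cu3-C2 runs from 2.01 Å in the transition state to 1.88 Å after the step. For Cu3-C2 in the transition state the guess stood at 2.00 Å, 0.01 Å too short. Cu3-I1 is 2.62 Å at the saddle point and 2.52 Å after the step. I check the angles at the metal too. The angle C2-Cu3-I1 is 58° at the saddle point and 85° after the step. At the transition state the angle O4-Cu3-C2 is 100°, after the step 89°. The methoxide stays on the metal throughout. Cu3-O4 is 1.88 Å at the transition state and 1.83 Å after the step. One last look at the chelate. Cu3 holds one nitrogen of the chelating ligand only loosely at the end.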